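One bond to make and two to break in `CC1(C)C[CH:3]([Se@@:4](C)=[O:2])[CH2:7]1>>C[Se:4][OH:2].CC1(C)C[CH:3]=[CH:7]1`: H7-O2 forms, H7-C7 breaks, C3-Se4 breaks. The step drawn here, read from left to right, is a selenoxide syn elimination.

I read the left side atom by atom. C3 carries Se4, and Se4 carries a methyl group and O2. C3 and C7 are neighbours in a four-membered carbon ring, and H7 is bonded to C7. O2 takes H7 from C7, and Se4 leaves C3, in the same step. Se4 departs with O2 and H7 as `C[Se]O`. Se4-O2 drops to a single bond, and C7-C3 rises to a double bond in `CC1(C)C=CC1`.

That settles the bonds. Now the energy. The saddle point and the minima on both sides were optimised at B3LYP-D3(BJ)/def2-SVP in the gas phase. I hold those structures fixed from here on. Every other level is a single point on them. My questions are these. How high is the barrier at the geometry's own level? What do the two single points give? Which way does each shift go, and by how much?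

I fix the terms now: unless something else is named, an energy here is an electronic energy at B3LYP-D3(BJ)/def2-SVP in the gas phase and a barrier is counted from the reactant at its lowest located minimum. At the geometry's own level, the calculation gives a 22.3 kcal/mol barrier in electronic energy above the reactant at its lowest located minimum at B3LYP-D3(BJ)/def2-SVP in the gas phase. I take that as my reference. The first single point yields a 23.9 kcal/mol barrier in electronic energy above the reactant at its lowest located minimum at B3LYP/6-31G(d)//B3LYP-D3(BJ)/def2-SVP in the gas phase. The second single point comes out at a 28.7 kcal/mol barrier in electronic energy above the reactant at its lowest located minimum at M06-2X/def2-TZVP//B3LYP-D3(BJ)/def2-SVP in the gas phase.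

Now the reaction energies, in the same order. For the whole step, the calculation finds a 10.4 kcal/mol reaction energy in electronic energy between the separate, relaxed molecules of the two sides at B3LYP-D3(BJ)/def2-SVP in the gas phase. The first single point yields a 4.7 kcal/mol reaction energy in electronic energy between the separate, relaxed molecules of the two sides at B3LYP/6-31G(d)//B3LYP-D3(BJ)/def2-SVP in the gas phase. The second comes out at a 7.8 kcal/mol reaction energy in electronic energy between the separate, relaxed molecules of the two sides at M06-2X/def2-TZVP//B3LYP-D3(BJ)/def2-SVP in the gas phase.

That leaves the shifts in the barrier, and I take them one at a time. For the first single point, set against B3LYP-D3(BJ)/def2-SVP, B3LYP/6-31G(d)//B3LYP-D3(BJ)/def2-SVP raises the barrier, counted from the reactant at its lowest located minimum, by 1.6 kcal/mol; both barriers are in electronic energy in the gas phase. For the second, set against B3LYP-D3(BJ)/def2-SVP, M06-2X/def2-TZVP//B3LYP-D3(BJ)/def2-SVP raises the barrier, counted from the reactant at its lowest located minimum, by 6.4 kcal/mol; both barriers are in electronic energy in the gas phase.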